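`CC(C)[C@@H:6](C1CCC1)[C:3](=O)[N:2]=[N+:1]=[N-:9]>>CC(C)[C@@H:6](C1CCC1)[N:2]=[C:3]=O.[N:1]#[N:9]`

`COC(=O)[C@H:6](C(C)C)[C:3](=O)[N:2]=[N+:1]=[N-:9]>>COC(=O)[C@H:6](C(C)C)[N:2]=[C:3]=O.[N:1]#[N:9]`

The two reactions shown share their class: either one, taken from left to right as drawn, is a Curtius rearrangement.

In both reactions the same set of atoms reacts: C6 carries a hydrogen and an isopropyl group and is bonded to the carbonyl carbon C3, and C3 carries the azide chain N2, N1, N9. Each left-hand side is one molecule, an acyl azide. Each right-hand side holds two molecules: an isocyanate, in which C6 is bonded to N2, and dinitrogen, made up of N1 and N9. The changes between the two sides are the same in both reactions. C6-N2 is a new bond on the right-hand side. C6-C3 and N2-N1 are gone from it. C3-N2 rises to a double bond. N1-N9 rises to a triple bond. The one group changed is the remaining substituent on C6: a cyclobutyl group in the cyclobutyl member, a methoxycarbonyl group in the methoxycarbonyl member. The cyclobutyl group is a ring of four carbons. The methoxycarbonyl group is an ester group bound through its carbonyl carbon. On both sides of each reaction this group stands directly on C6, an atom whose bonds change: C6 joins it to C3 on the left-hand side and to N2 on the right-hand side.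

Only the kind of energy changes; level and medium stay B3LYP-D3(BJ)/def2-SVP and the gas phase; reaction energies are ranked with their signs, the more negative being the lower, and not ranked at 1.0 kcal/mol or less apart; either member's reaction energy is a difference between the separate, relaxed molecules of the two sides: right-hand side less left-hand side; neither kind of energy has structures of its own: structures and harmonic frequencies are those of B3LYP-D3(BJ)/def2-SVP; the conditions behind a free energy are an ideal gas at 1 atm for each molecule, and 298.15 K; one molecule ends as two in both reactions: translation and rotation are gained at the cost of vibration, a gain of entropy that the free energy counts and the electronic energy does not.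

The reaction energies in electronic energy are -45.7 kcal/mol (the cyclobutyl member) and -46.9 kcal/mol (the methoxycarbonyl member): a difference of 1.2 kcal/mol, and the methoxycarbonyl member lies lower.

In free energy the cyclobutyl member shows a reaction energy of -58.6 kcal/mol, the methoxycarbonyl member one of -59.2 kcal/mol; with a difference of 0.6 kcal/mol no lower member is named.

On paper, the methoxycarbonyl member's reaction forwards and the cyclobutyl member's backwards add up to an exchange, whose energy is the methoxycarbonyl member's reaction energy less the cyclobutyl member's.

The shifts from electronic energy to free energy are -12.9 kcal/mol (the cyclobutyl member) and -12.3 kcal/mol (the methoxycarbonyl member); the difference was -1.2 kcal/mol and becomes -0.6 kcal/mol: a change of 0.6 kcal/mol.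

The count for this class covers 297 pairs built from 203 reactions: 0.4 kcal/mol is the median size of a difference's change, 12.7 kcal/mol that of a reaction energy's shift; in eight pairs out of ten the change is 0.8 kcal/mol or less; ranking is possible in electronic energy for 148 pairs: in free energy the ranking comes out the same in 126, opposite in none, too close to call in 22; this pair is part of that count.

Looking ahead to the next pair of this class, the difference in electronic energy serves as the estimate in free energy, to within 0.8 kcal/mol eight times out of ten; the lower member stays the lower in 126 of 148 pairs that can be ranked; one reaction energy alone shifts by 12.7 kcal/mol in the median, at least double the 0.4 kcal/mol of a difference; the 0.8 kcal/mol reflects how the differences scatter, not how accurate the harmonic treatment is.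

Held against that rule, this pair's difference changes by 0.6 kcal/mol, within the rule's 0.8 kcal/mol; the ranking that can be given in electronic energy, with the methoxycarbonyl member lower, is too close to call in free energy.

How often such an estimate holds was counted on some computed cases of the class; for further cases it may hold less often.

With the geometries unchanged, a better level, ωB97M-V/def2-TZVP, gives electronic reaction energies of -54.9 kcal/mol for the cyclobutyl member and -55.9 kcal/mol for the methoxycarbonyl member.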